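The bonds to be made and broken in `C[C:5]#[N+:9][CH-:3][C:10](C(F)(F)F)=[C:4](C)[CH3:2]>>C/[CH:5]=[N:9]/[CH:3]=[C:10](/C(F)(F)F)[C:4](C)=[CH2:2]` are H2-C5 and H2-C2. The step drawn here, read from left to right, is a [1,6] shift of hydrogen from a methyl group, cis to the dipole on the far carbon of the vinyl group, to the nitrile carbon of a C-vinyl nitrile ylide, giving a 2-azatriene. H2 passes from C2, a methyl carbon on C4, to C5. The chain from C2 through C4, C10, C3 and N9 to C5 counts six heavy atoms. In the reactant, C5 bears a further methyl group and is triply bonded to N9, which has a formal positive charge. N9 is singly bonded to C3, a carbon with one hydrogen and a formal negative charge. C10, the next atom along the chain, bears a trifluoromethyl group and is doubly bonded to C4. Beside C2, C4 carries a further methyl group. In the product, C5 bears the former H2 and its methyl group and is doubly bonded to N9, and neither formal charge remains. C2-C4 rises to a double bond, C4-C10 drops to a single bond, and C10-C3 rises to a double bond. C2 becomes a methylene end. Each barrier stands above the reactant at its lowest located minimum; every structure stays as optimised in the gas phase; a solvent model changes the energy alone; the level is B3LYP-D3(BJ)/def2-SVP throughout, and the kind of energy is electronic. For this step a barrier of 9.0 kcal/mol in the gas phase stands beside one of 9.4 kcal/mol in a conductor-like polarizable continuum model of acetonitrile: the change of medium shifts the barrier by +0.4 kcal/mol. Among the steps counted for the class, 166 in all, this change of medium moves the barrier by +1.2 kcal/mol in the median; +0.8 kcal/mol to +1.5 kcal/mol covers eight of ten steps; this step, itself counted, lies below that span. When a further step of the class is taken up, the barrier in the gas phase plus 1.2 kcal/mol serves as the estimate of the one in the conductor-like model of acetonitrile, the margin being 0.4 kcal/mol, the span's greatest distance from the median; the margin is as wide as the shift scatters in the class and says nothing of a model's accuracy. Carried out on this step, the rule gives 9.0 kcal/mol plus 1.2 kcal/mol, that is 10.2 kcal/mol, and the calculation in the conductor-like model of acetonitrile has 9.4 kcal/mol; the gap, 0.8 kcal/mol, lies outside the margin; with nothing added the gap would be 0.4 kcal/mol: on this step the rule does worse than leaving the barrier as it is.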